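`c1cc(C[C:5](Cc2ccoc2)=[O+:6][O-:8])co1.[OH2:4]`

The bonds C5-O4 and O8-H4 have to be made and the bond O4-H4 has to be broken in `c1cc(C[C:5](Cc2ccoc2)=[O+:6][O-:8])co1.[OH2:4]>>c1cc(C[C:5](Cc2ccoc2)([O:6][OH:8])[OH:4])co1`. The step drawn here, read from left to right, is an addition of the O-H bond of a single water or alcohol molecule across a carbonyl oxide, computed in the gas phase. On the left stands the carbonyl oxide `[O-:8][O+:6]=[C:5](Cc1ccoc1)Cc1ccoc1`, and beside it the water molecule `[OH2:4]`. The named atoms are C5, O6 and O8 of the carbonyl oxide, and O4 and H4 of water. In the carbonyl oxide, C5 is doubly bonded to O6, and O6 is singly bonded to O8. O6 carries a formal positive charge and O8 a formal negative charge. Besides O6, C5 bears two methylene groups. Each methylene group leads to a furan ring, a five-membered ring with one oxygen atom, and it is attached there at a ring carbon that is not bonded to the ring oxygen. The water oxygen O4 bears H4 and a second hydrogen atom. On the right stands a single molecule, the hydroxy hydroperoxide `[OH:8][O:6][C:5]([OH:4])(Cc1ccoc1)Cc1ccoc1`. H4 passes from O4 to O8, and the new C5-O4 bond places a hydroxy group on C5. C5-O6 drops to a single bond, and neither O6 nor O8 carries a formal charge in the product. O8, bearing H4, ends a hydroperoxy group that is joined to C5 through O6. In the product, C5 has four single bonds: to O4, to O6 and to the two methylene carbons. Reaction energies are differences between the separate, relaxed molecules of the two sides; all energies are electronic energies in the gas phase; both levels are run on one set of geometries, from B3LYP-D3(BJ)/def2-SVP. The reaction energy of this step is -46.7 kcal/mol at M06-2X/def2-TZVP, -45.3 kcal/mol at ωB97M-V/def2-TZVP: the reaction energy shifts by +1.4 kcal/mol. In this class, with 95 steps counted, the median shift is +1.6 kcal/mol and eight of ten fall between +0.5 kcal/mol and +2.2 kcal/mol; this step, one of those counted, lies inside that span. On a further step of the class, add 1.6 kcal/mol to the value at M06-2X/def2-TZVP, and the result estimates that step's reaction energy at ωB97M-V/def2-TZVP; 1.1 kcal/mol is the margin, that span's farthest reach from its median; the margin is on the shift between the two levels alone, not on how accurate either level is. Applied to this step, the rule turns -46.7 kcal/mol into -45.1 kcal/mol (plus 1.6 kcal/mol); the calculation at ωB97M-V/def2-TZVP has -45.3 kcal/mol, a gap of 0.2 kcal/mol, inside the margin.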